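`N#CC[C:3](CC#N)=[S+:7][O-:6].FC(F)(F)[C:2]#[C:9]C(F)(F)F`

Notes for later me, on one ring closure. Start at C3: it carries two cyanomethyl groups, and its remaining bond is a double bond to S7. S7 has a formal positive charge and is bonded to O6, which has a formal negative charge. So this partner is a three-atom chain C3, S7, O6, with a methylene on each side of C3 and a cyano group at the end of each methylene. The other partner is a symmetric alkyne: C2 and C9 are joined by a triple bond, and each of them bears one trifluoromethyl group.

The step as drawn is `N#CC[C:3](CC#N)=[S+:7][O-:6].FC(F)(F)[C:2]#[C:9]C(F)(F)F>>N#CC[C:3]1(CC#N)[S:7][O:6][C:9](C(F)(F)F)=[C:2]1C(F)(F)F`.

Read across the arrow. C3 ends up bonded to C2, and O6 ends up bonded to C9, so both ends of the three-atom chain find a partner on the alkyne. C3-C2 forms. O6-C9 forms. C3-S7 drops to a single bond. C2-C9 drops to a double bond, and each of its carbons still bears its trifluoromethyl group. S7 gains no new partner: it stays between C3 and O6, and the formal charges on S7 and O6 are gone from the drawing of the product.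

The product has a ring of five atoms: going round, C3, S7, O6, C9, C2, and back to C3. C3 is now a ring carbon with four single bonds, to S7, to C2 and to the two methylenes. The cyano groups take no part, as no bond in them changes.

At the saddle point the reacting atoms form a ring of five atoms. How high is that saddle point?

Each number in a solvent rests on single points at the gas-phase geometries, in electronic energy at B3LYP-D3(BJ)/def2-SVP, and is set against the gas phase; the barrier is counted from the complex of the two partners; up to 0.5 kcal/mol counts as about the same.

The calculation gives a barrier of 15.6 kcal/mol in the gas phase.

In acetonitrile the conductor-like model raises the barrier by 0.4 kcal/mol and SMD raises it by 0.7 kcal/mol: the first counts as about the same as in the gas phase.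

In toluene the conductor-like model raises the barrier by 0.2 kcal/mol and SMD raises it by 0.5 kcal/mol: both count as about the same as in the gas phase.

Between the two solvents in the conductor-like model the barrier differs by 0.2 kcal/mol, which counts as about the same.

The charges are IAO charges.

The labelled atoms are the carbon C3, the sulfur S7, the oxygen O6 and the alkyne carbons C2 and C9: C3-C2 and O6-C9 form, C3-S7 drops to a single bond, C2-C9 drops to a double bond, and S7-O6 is a single bond as drawn on each side of the arrow.

Signs aside, the labelled atoms bear 0.29 e less charge at the transition state than at the reactant end of the path.

Take the 7,221 steps computed alike whose labelled atoms bear over 0.10 e less charge, signs aside, at the transition state: in every 100 of them acetonitrile in the conductor-like model lowers the barrier in 31, leaves it about the same in 37 and raises it in 32; this step is among the 37 with about the same barrier; in SMD acetonitrile raises this step's barrier.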